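Notes to self on this step: `[CH2:4]=[N+:6]=[N-:5].C[C:2]#[C:7]c1ccc(Br)cc1>>C[C:2]1=[C:7](c2ccc(Br)cc2)[CH2:4][N:6]=[N:5]1`.

The forecaster pictured the two ends of the diazo compound reaching across the triple bond of the aryl alkyne, so that one new ring would close in a single move. As drawn, from left to right, this step is a 1,3-dipolar cycloaddition of a diazo compound to an alkyne. Partner A is `[CH2:4]=[N+:6]=[N-:5]`, which bears C4, N5 and N6, and partner B is `C[C:2]#[C:7]c1ccc(Br)cc1`, which bears C2 and C7.

Reading the drawing, so I keep the labels straight: N6 stands in the middle of partner A, with C4 on one side and N5 on the other. N6 carries the formal plus charge and N5 the formal minus. In partner B, C2 bears the methyl group and C7 bears the bromophenyl ring. Two bonds form, C4-C7 and N5-C2. The first joins the diazo carbon to the aryl-bearing carbon, and the other joins the terminal nitrogen to the methyl-bearing carbon. The ring that closes has five atoms: C2, C7, C4, N6 and N5. In the drawn product, `C[C:2]1=[C:7](c2ccc(Br)cc2)[CH2:4][N:6]=[N:5]1`, C4-N6 drops to a single bond, and C7-C2 is drawn double where partner B has it triple. C4 ends up as the ring methylene, bonded to C7 and N6.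

The forecaster reasoned that the carbon end of the diazo compound would be the more nucleophilic and orbitally larger end. It concluded that C4-C7 should be the more advanced of the two forming bonds at the transition state. It expected the C4-C7 distance to be the shorter one and the N5-C2 distance to be noticeably longer.

The forecaster judged the triple bond to be ordinary, with no strongly withdrawing group to activate it. One would expect the bromophenyl group to conjugate with the triple bond and to lower the barrier slightly. One would expect the methyl group to raise it a little. From these points one would expect a fairly typical thermal barrier above the complex of the two partners. The forecaster assumed that cycloadditions of this kind would reach the transition state at roughly the midpoint of bond formation. It pictured the new bonds as partly formed and the triple bond as partly bent. It concluded that the transition state should be central.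

Now the calculation, starting with the frontier levels of the two partners. For partner A it has the HOMO of partner A at -6.1 eV at B3LYP-D3(BJ)/def2-SVP and the LUMO of partner A at -1.4 eV at B3LYP-D3(BJ)/def2-SVP. For partner B it has the HOMO of partner B at -6.2 eV at B3LYP-D3(BJ)/def2-SVP and the LUMO of partner B at -1.2 eV at B3LYP-D3(BJ)/def2-SVP. Crossing between the partners, the gap from the HOMO of partner A to the LUMO of partner B at B3LYP-D3(BJ)/def2-SVP, 5.0 eV, and the gap from the HOMO of partner B to the LUMO of partner A at B3LYP-D3(BJ)/def2-SVP, 4.9 eV, are about the same. Next, the route: the path has a single stage.

One convention for the heights: unless the sentence names something else, read every energy as electronic energy at ωB97M-V/def2-TZVP on geometries from B3LYP-D3(BJ)/def2-SVP in the gas phase and every barrier as measured from the complex of the two partners. The climb comes out as a barrier of 22.5 kcal/mol in electronic energy above the complex of the two partners at ωB97M-V/def2-TZVP//B3LYP-D3(BJ)/def2-SVP in the gas phase. The blind forecast of 21.0 kcal/mol for the barrier in electronic energy above the complex of the two partners at ωB97M-V/def2-TZVP//B3LYP-D3(BJ)/def2-SVP in the gas phase was 1.5 kcal/mol too low, which counts as a hit. Past the saddle point the path ends with a -51.8 kcal/mol reaction energy in electronic energy between the minima at the two ends of the path at ωB97M-V/def2-TZVP//B3LYP-D3(BJ)/def2-SVP in the gas phase.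

Back to the geometry of the saddle point. The optimised structure has C4-C7 at 2.25 Å at the transition state. The forecast of 2.27 Å for C4-C7 was 0.02 Å too long, which counts as a hit. The nitrogen-carbon contact stands at N5-C2 at 2.30 Å. The forecast of 2.55 Å for N5-C2 was 0.25 Å too long. For scale, the finished ring has C4-C7 at 1.50 Å at the product end of the path and N5-C2 at 1.43 Å.

For charges and bond orders, the bond orders are of Wiberg's kind, in the IAO basis and the charges are IAO charges, at B3LYP-D3(BJ)/def2-SVP. Charge between the partners comes first: partner A has given up 0.10 e of charge at the transition state, and partner B has taken up 0.10 e of charge at the transition state. Atom by atom, the diazo carbon shows C4 with a charge of -0.41 e at the reactant end of the path beside C4 with a charge of -0.28 e at the transition state. The terminal nitrogen shows N5 with a charge of -0.16 e at the reactant end of the path beside N5 with a charge of -0.10 e at the transition state. On the aryl-bearing carbon I note C7 with a charge of -0.08 e at the reactant end of the path beside C7 with a charge of -0.09 e at the transition state. On the methyl-bearing carbon I note C2 with a charge of -0.03 e at the reactant end of the path beside C2 with a charge of -0.05 e at the transition state.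

Then the bonds inside the partners, which stand at C4-N6 with a bond order of 1.33, C7-C2 with a bond order of 2.44 and N6-N5 with a bond order of 2.28. Across the gap between the partners, the bond order of C4-C7 at the transition state, 0.30, and that of N5-C2, 0.26, are about the same. How far have the new bonds come? C4-C7 has covered 29% of the way to its product bond order at the transition state, and N5-C2 has covered 23% of the way to its product bond order. The two forming bonds have made 26% of their change in bond order on average. The blind forecast that the transition state would be central does not hold: the transition state is early.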